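The question is how high the barrier of the step `[NH:1]=[CH2:8].C[CH:2]([NH2:5])[NH:6]N>>[H]/[N:5]=[CH:2]\C.N[NH:6][NH:1][CH3:8]` stands, and what its transition state looks like.

The forecaster could see the structures as drawn, the bonds that change, the level and the medium; it could see no number of the calculation. Partner A is `C[CH:2]([NH2:5])[NH:6]N`, which bears C2, N5, N6 and H5, and partner B is `[CH2:8]=[NH:1]`, which bears N1 and C8. The drawing shows what has to happen. H5 moves from N5 to C8, and N6 leaves C2 for N1. C8-H5 and N6-N1 form, H5-N5 and N6-C2 break, C2-N5 rises to a double bond and C8-N1 drops to a single bond. The atoms H5, N5, C2, N6, N1 and C8 make up a ring of six atoms at the transition state.

The forecaster reasoned that the N6-C2 bond breaking here was stronger than the N6-N1 bond forming. It expected the new C8-H5 bond and the double bond at C2-N5 to recover some of that, and it concluded that the step would be uphill. An uphill step of this concerted kind should have a late transition state. It expected H5-N5 to be well stretched there, and it expected N6-N1 to be fairly short. The forecaster assumed that H5 would sit roughly midway between its nitrogen and its carbon. The forecaster judged that N6-N1 would be a close contact but not yet a full bond. The forecaster judged that the methyl group on C2 would give only a small push. The forecaster inferred its figure for the barrier from this and from the weak bond being formed.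

Turn now to the computed structures. The path has a single stage. For the new link between the two nitrogens, the optimised structures have N6-N1 measuring 1.41 Å at the product end of the path and N6-N1 measuring 1.45 Å at the transition state. The forecast of 1.85 Å for N6-N1 was 0.40 Å too long. For the migrating hydrogen on its nitrogen, the path has H5-N5 measuring 1.02 Å at the reactant end of the path and H5-N5 measuring 1.16 Å at the transition state. The forecast of 1.35 Å for H5-N5 was 0.19 Å too long. Two bonds complete the geometry. On the carbon side of the transfer stand C8-H5 measuring 1.10 Å at the product end of the path and C8-H5 measuring 1.66 Å at the transition state. At the bond that breaks from C2 stand N6-C2 measuring 1.48 Å at the reactant end of the path and N6-C2 measuring 1.72 Å at the transition state.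

How far has each bond come at the transition state? By bond order is meant the Wiberg bond order in the IAO basis, by charge the IAO charge, at B3LYP-D3(BJ)/def2-SVP. The bond order of C8-H5 at the transition state, 0.32, is smaller than that of N6-N1, 0.96, and the bond order of H5-N5 at the transition state, 0.59, and that of N6-C2, 0.63, are about the same. The two carbon-nitrogen bonds that stay in place carry a bond order of 1.28 for C2-N5 at the transition state and a bond order of 1.03 for C8-N1. As for the sequence, along the path N6-N1 changes before C8-H5, and along the path N6-N1 changes before N6-C2. Along the path H5-N5 and C8-H5 change together. In terms of progress, N6-N1 stands at 94% of its change in bond order at the transition state, and C8-H5 stands at 34% of its change in bond order. Likewise, H5-N5 stands at 36% of its change in bond order, and N6-C2 stands at 34% of its change in bond order. The four forming and breaking bonds have made 49% of their change in bond order on average. The blind forecast that the transition state would be late does not hold: the transition state is central.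

What of the charge at this point? Partner A has given up 0.50 e of charge at the transition state, and partner B has taken up 0.50 e of charge at the transition state. In partner B, the carbon shows a charge of -0.10 e on C8 at the reactant end of the path and a charge of -0.56 e on C8 at the transition state. In partner A, the nitrogen that changes its partner shows a charge of -0.32 e on N6 at the reactant end of the path and a charge of 0.02 e on N6 at the transition state.

That leaves the energy, and with it the height asked for at the start. What follows is electronic energy at ωB97M-V/def2-TZVP on geometries from B3LYP-D3(BJ)/def2-SVP in the gas phase wherever nothing else is named, with each barrier counted from the complex of the two partners. Bending the two molecules into their shapes at the saddle point is the expensive part of the picture: the electronic distortion energy of partner B at B3LYP-D3(BJ)/def2-SVP in the gas phase, 64.3 kcal/mol, is larger than that of partner A, 30.3 kcal/mol. Set against this stands an electronic interaction energy of -33.2 kcal/mol between the two distorted partners at the transition state at B3LYP-D3(BJ)/def2-SVP in the gas phase. The climb from the molecules apart appears as a barrier in electronic energy above the separated molecules at B3LYP-D3(BJ)/def2-SVP in the gas phase that comes to 61.3 kcal/mol. For the overall change, the two ends of the path are separated by a 16.8 kcal/mol reaction energy in electronic energy between the minima at the two ends of the path at ωB97M-V/def2-TZVP//B3LYP-D3(BJ)/def2-SVP in the gas phase. The step itself carries a barrier in electronic energy above the complex of the two partners at ωB97M-V/def2-TZVP//B3LYP-D3(BJ)/def2-SVP in the gas phase that comes to 73.3 kcal/mol. The blind forecast of 40.0 kcal/mol for the barrier in electronic energy above the complex of the two partners at ωB97M-V/def2-TZVP//B3LYP-D3(BJ)/def2-SVP in the gas phase was 33.3 kcal/mol too low.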